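Look at what hangs on the reacting atoms in `c1ccc([CH:5]=[N+:6]=[N-:8])cc1.CC(=O)[C:4]#[CH:9]>>CC(=O)[C:4]1=[CH:9][C@@H:5](c2ccccc2)[N:6]=[N:8]1`. On the left stands a diazo compound, `c1ccc([CH:5]=[N+:6]=[N-:8])cc1`. C5 carries a phenyl ring and one hydrogen, and it is joined to N6, the central nitrogen, which has the positive formal charge. N6 is joined in turn to N8, the end nitrogen, which has the negative formal charge. The other partner, `CC(=O)[C:4]#[CH:9]`, is a terminal alkyne with a ketone attached. C9 carries one hydrogen, C4 carries the acetyl group, and a triple bond joins these two carbons. That gives a chain of three atoms with two open ends, C5 and N8, and a two-carbon unit with two different ends, C4 and C9.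

Which end meets which? The product answers that as drawn: `CC(=O)[C:4]1=[CH:9][C@@H:5](c2ccccc2)[N:6]=[N:8]1`. C5 is joined to C9, the alkyne carbon with the hydrogen, and N8 is joined to C4, the alkyne carbon with the acetyl group. Two bonds form, and the five atoms C4, C9, C5, N6 and N8 now make a five-membered ring. The acetyl group sits on C4, next to N8 in the ring. C5 has become a saturated carbon with four different neighbours: the phenyl ring, its hydrogen, C9 and N6. The ring holds two double bonds as drawn, one between the two nitrogens and one between C4 and C9. The formal charges of the diazo compound are gone. No hydrogen changes place, since C5 and C9 each keep the one they came with. The phenyl ring and the ketone come through as drawn on the left.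

How high is the pass on the way to this ring? No structure was relaxed in a solvent: each number there rests on single points at the gas-phase geometries and is set against the gas phase; energies are electronic, at B3LYP-D3(BJ)/def2-SVP, the barrier counted from the complex of the two partners; 0.5 kcal/mol or less counts as about the same. The calculation gives this ring closure a barrier of 14.3 kcal/mol in the gas phase. In the conductor-like model acetonitrile lowers the barrier by 2.9 kcal/mol and toluene lowers it by 1.5 kcal/mol. In SMD acetonitrile lowers the barrier by 2.9 kcal/mol and toluene lowers it by 1.6 kcal/mol. For each solvent the two continuum models, the conductor-like one and SMD, give barriers within 0.5 kcal/mol of each other. By charge is meant the IAO charge. The labelled atoms are C5, N6 and N8 of the diazo compound and C4 and C9 of the alkyne: C5-C9 and N8-C4 form, C5-N6 drops to a single bond, C9-C4 drops to a double bond, and N6-N8 is drawn as a double bond on both sides. Signs aside, the labelled atoms bear 0.17 e less charge at the transition state than at the reactant end of the path. Take 100 steps computed alike whose labelled atoms bear over 0.10 e less charge, signs aside, at the transition state: acetonitrile in the conductor-like model lowers the barrier in 31 of them, leaves it about the same in 36 and raises it in 33; this step is among the 31 with the lower barrier; in SMD acetonitrile lowers this step's barrier.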